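`C[N+:8](C)([CH2:4][CH3:9])[CH-:7]c1ccoc1`

Reacting atoms first, straight off the drawing: an ethyl group sits on the positively charged nitrogen N8, and a furan ring sits on the negatively charged carbon C7 right next to it, in `C[N+:8](C)([CH2:4][CH3:9])[CH-:7]c1ccoc1>>[CH2:9]=[CH2:4].C[N:8](C)[CH2:7]c1ccoc1`. The step drawn here, read from left to right, is an alpha',beta elimination of a free ammonium ylide over five centres, the ylide carbon taking the beta hydrogen, giving an alkene and a tertiary amine.

Left side: one molecule, the ylide `[CH3:9][CH2:4][N+:8](C)(C)[CH-:7]c1ccoc1`. N8 also bears two methyl groups, and C7 bears one hydrogen besides the furan ring. Note to self on the ethyl group: C4 is its methylene end, bonded to N8, and C9 is its methyl end, which carries H9. Read along the bonds, the five centres are C7, N8, C4, C9 and H9.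

Right side: two molecules. One is ethene, `[CH2:9]=[CH2:4]`, made of C9 and C4, each now a methylene carbon. The other is the tertiary amine `C[N:8](C)[CH2:7]c1ccoc1`, which holds N8, C7 and the furan ring. Neither molecule carries a formal charge, and that includes N8 and C7.

Bond bookkeeping: H9-C7 is the one new bond, and C7 ends up as a methylene carbon. H9-C9 is gone, and C4-N8 is gone too. C9-C4 rises to a double bond.

A reaction energy here is the product side's energy less the reactant side's, taken between the separate, relaxed molecules of the two sides; the geometries, the harmonic frequencies and the energies all come from one level, B3LYP-D3(BJ)/def2-SVP in the gas phase; the class is one in which one molecule becomes two. The electronic reaction energy of this step, -29.1 kcal/mol, becomes -32.5 kcal/mol with zero-point energy: the correction amounts to -3.4 kcal/mol. Every vibration keeps some energy even at absolute zero, its zero-point energy; one molecule ends as two, so some vibrations have turned into free motion, and the product side holds less zero-point energy. Across all classes, over 8,144 computed steps in which one molecule becomes two (none larger than 24 non-hydrogen atoms), -3.8 kcal/mol is the median correction, and from -5.0 kcal/mol to -2.4 kcal/mol lie four in five; so a step of no known class is estimated by its electronic reaction energy less 3.8 kcal/mol, with 1.4 kcal/mol as the margin. Among 34 counted steps of this class the median correction is -3.4 kcal/mol; -3.7 kcal/mol to -3.0 kcal/mol holds four in five; this step's own correction lies inside that range. On a further step of the class the estimate of the reaction energy with zero-point energy is its electronic reaction energy less 3.4 kcal/mol, give or take 0.4 kcal/mol, that range's farthest reach from its median; it is the correction's spread that the margin measures: how accurate the reaction energy is at this level is another matter. For this step the count of molecules alone leads to -32.9 kcal/mol, the calculation to -32.5 kcal/mol: a gap of 0.4 kcal/mol, inside the count's margin of 1.4 kcal/mol. With the class's median, -29.1 kcal/mol less 3.4 kcal/mol, the estimate for this step, -32.5 kcal/mol, meets the computed value to the tenth; on this step the class's rule is the closer of the two.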